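`Br[C:4]([CH:6]=[CH2:9])=[CH2:3].C=CC(=O)[CH:8]=[CH2:7]`

Look with me at the ring in which the bonds change: the reacting atoms C3, C4, C6, C9, C7 and C8 form a ring of six atoms. Four of those atoms belong to the diene, in the sequence C3, C4, C6, C9, and two belong to one vinyl arm of the ketone, C8 and C7. Here is the bromo member written out with its labels: `Br[C:4]([CH:6]=[CH2:9])=[CH2:3].C=CC(=O)[CH:8]=[CH2:7]>>C=CC(=O)[C@@H:8]1[CH2:3][C:4](Br)=[CH:6][CH2:9][CH2:7]1`. What must happen as you go from left to right? Two bonds form, C9-C7 and C3-C8, and each joins an end of the diene to an end of the partner's double bond. That closes the ring. The bonds already there change too: C7-C8 drops to a single bond, C9-C6 drops to a single bond, C4-C3 drops to a single bond, and C6-C4 rises to a double bond. Count the ring in the drawn product and you get six carbons, with its double bond between C4 and C6. The second vinyl arm of the ketone stays as drawn, attached to C8 through the carbonyl carbon. Every member of this series shares that scheme, with the same labels and the same changes of bonds.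

What differs, then? One position only: the group on C4. The four dienes are `[CH2:9]=[CH:6][C:4](=[CH2:3])Br`, `[CH2:9]=[CH:6][C:4](=[CH2:3])Cl`, `[CH2:9]=[CH:6][C:4](=[CH2:3])C#N` and `[CH2:9]=[CH:6][C:4](=[CH2:3])F`, and each meets the same partner, `C=CC(=O)[CH:8]=[CH2:7]`. Where does that group sit? C4 is an inner carbon of the diene, bonded directly to C3 and to C6. The group is therefore one bond away from C3, an atom of the new bond C3-C8, and two bonds away from C6's neighbour C9, an atom of the new bond C9-C7. C4 itself takes part in neither new bond. You can sort the members by what is bonded to C4. In the bromo, chloro and fluoro members a single halogen atom stands there. In the cyano member a carbon stands there, and that carbon carries a triple bond to nitrogen. You have a group of three and a group of one.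

Three questions are open. How high is the barrier for each member? How far have the new bonds come at the transition state, and how evenly? And what happens on C3, the atom next to the group?

Let's take the barriers. What follows is electronic energy at ωB97M-V/def2-TZVP on geometries from B3LYP-D3(BJ)/def2-SVP in the gas phase wherever nothing else is named, with each barrier counted from the separated molecules. Begin with two of the halogens: the barrier in electronic energy above the separated molecules at ωB97M-V/def2-TZVP//B3LYP-D3(BJ)/def2-SVP in the gas phase for the bromo member, 14.7 kcal/mol, and that for the chloro member, 15.0 kcal/mol, are about the same. Now set the remaining halogen beside the cyano member. The barrier in electronic energy above the separated molecules at ωB97M-V/def2-TZVP//B3LYP-D3(BJ)/def2-SVP in the gas phase for the fluoro member, 16.0 kcal/mol, is higher than that for the cyano member, 14.1 kcal/mol. Over the series you have a range of 1.9 kcal/mol between the lowest and the highest value of the barrier in electronic energy above the separated molecules at ωB97M-V/def2-TZVP//B3LYP-D3(BJ)/def2-SVP in the gas phase in the series.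

What else changes from member to member? Take the reaction energy, one member at a time. You start with a reaction energy of -48.5 kcal/mol in electronic energy between the separate, relaxed molecules of the two sides at ωB97M-V/def2-TZVP//B3LYP-D3(BJ)/def2-SVP in the gas phase for the bromo member. Beside it stands a reaction energy of -48.3 kcal/mol in electronic energy between the separate, relaxed molecules of the two sides at ωB97M-V/def2-TZVP//B3LYP-D3(BJ)/def2-SVP in the gas phase for the chloro member. Then comes a reaction energy of -48.5 kcal/mol in electronic energy between the separate, relaxed molecules of the two sides at ωB97M-V/def2-TZVP//B3LYP-D3(BJ)/def2-SVP in the gas phase for the cyano member. And you finish with a reaction energy of -47.4 kcal/mol in electronic energy between the separate, relaxed molecules of the two sides at ωB97M-V/def2-TZVP//B3LYP-D3(BJ)/def2-SVP in the gas phase for the fluoro member.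

Now to the transition state itself. We need one definition before we speak of how far a bond has come: by bond order is meant the Wiberg bond order in the IAO basis, by charge the IAO charge, at B3LYP-D3(BJ)/def2-SVP. Where on the path does the saddle point lie? The transition state is early in all four members. How far, in numbers? The two forming bonds have made 35% of their change in bond order on average at the transition state of the bromo member, and the two forming bonds have made 35% of their change in bond order on average at the transition state of the chloro member. For the other two, the two forming bonds have made 34% of their change in bond order on average at the transition state of the cyano member, and the two forming bonds have made 35% of their change in bond order on average at the transition state of the fluoro member.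

Which of the two new bonds has come further? Take the members in pairs again. At the transition state of the bromo member, C3-C8 is less advanced than C9-C7, and at the transition state of the chloro member, C9-C7 is further along than C3-C8. At the transition state of the cyano member, C3-C8 is less advanced than C9-C7, and at the transition state of the fluoro member, C9-C7 is further along than C3-C8.

What does that look like as a distance? Follow one new bond through the optimised structures. They have C9-C7 measuring 2.07 Å at the transition state of the bromo member, and C9-C7 measuring 2.06 Å at the transition state of the chloro member. Then come C9-C7 measuring 2.12 Å at the transition state of the cyano member, and C9-C7 measuring 2.03 Å at the transition state of the fluoro member.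

How evenly do the two new bonds change? The calculation expresses that as a synchronicity. In rising order of the synchronicity at the transition state: the fluoro member, 0.64, and the bromo member, 0.68, and the chloro member, 0.68, about the same; the cyano member, 0.74.

Finally, the atom next to the group. C3 is bonded directly to C4, and it supplies the diene end of C3-C8. What charge does it carry in each member? In rising order of the charge on C3 at the transition state: the fluoro member, -0.32 e; the chloro member, -0.28 e, and the bromo member, -0.27 e, about the same; the cyano member, -0.24 e.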